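Let us look at what sits on the reacting atoms in `C[C:3](=[CH2:4])[C:8](F)=[CH2:7].c1cc(C[CH:6]=[O:2])co1>>C[C:3]1=[C:8](F)[CH2:7][O:2][C@@H:6](Cc2ccoc2)[CH2:4]1`. C3 carries the methyl group and C8 carries the fluorine, with the methylene ends C4 and C7 beside them. C6 is the aldehyde carbon: it is double-bonded to O2 and joined to a methylene group that leads to the furan ring.

We can read the bond changes straight off the drawing. C4-C6 forms and C7-O2 forms, and the product ring has six atoms. C3-C8 rises to a double bond, while C4-C3, C8-C7 and C6-O2 each drop to a single bond.

The step drawn here, read from left to right, is a hetero-Diels-Alder reaction of a diene with a heterodienophile.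

How high should the climb be? The forecaster reasoned that a plain alkyl aldehyde would be a reluctant partner, and that the barrier should stand clearly above that of an activated one. The forecaster also expected the methyl and the fluorine to add some cost, since the diene should go planar to react. For the overall energy, the forecaster reasoned that two new sigma bonds would replace two pi bonds. It expected a smaller release of energy, because the pi bond given up at the carbonyl would be a strong one. It also thought the methyl and the fluorine on the new ring alkene would stabilize the product somewhat.

Now we need a common footing. The level is ωB97M-V/def2-TZVP//B3LYP-D3(BJ)/def2-SVP in the gas phase, the energies are given in electronic energy and a barrier is counted from the separated molecules, unless something else is named.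

The saddle point stands at a barrier of 26.9 kcal/mol above the separated molecules, in electronic energy at ωB97M-V/def2-TZVP//B3LYP-D3(BJ)/def2-SVP in the gas phase. The blind forecast of 27.0 kcal/mol for the barrier in electronic energy above the separated molecules at ωB97M-V/def2-TZVP//B3LYP-D3(BJ)/def2-SVP in the gas phase was 0.1 kcal/mol too high, which counts as a hit.

Let us walk through the other kinds of energy. Next on the board comes a barrier of 28.5 kcal/mol above the separated molecules, in electronic energy with zero-point energy at ωB97M-V/def2-TZVP//B3LYP-D3(BJ)/def2-SVP in the gas phase. We then write down a barrier of 27.9 kcal/mol above the separated molecules, in enthalpy at ωB97M-V/def2-TZVP//B3LYP-D3(BJ)/def2-SVP in the gas phase. The step to free energy brings a barrier of 41.5 kcal/mol above the separated molecules, in free energy (harmonic, 1 atm) at ωB97M-V/def2-TZVP//B3LYP-D3(BJ)/def2-SVP in the gas phase. Treating the low modes differently gives a barrier of 42.4 kcal/mol above the separated molecules, in free energy (low modes after Grimme, 1 atm) at ωB97M-V/def2-TZVP//B3LYP-D3(BJ)/def2-SVP in the gas phase.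

The standard state of a free energy for dissolved molecules is a fixed concentration of each species, whereas the gas convention fixes a pressure. On that footing we have a barrier of 39.6 kcal/mol above the separated molecules, in free energy (harmonic, 1 M) at ωB97M-V/def2-TZVP//B3LYP-D3(BJ)/def2-SVP in the gas phase. The other treatment of the low modes brings a barrier of 40.5 kcal/mol above the separated molecules, in free energy (low modes after Grimme, 1 M) at ωB97M-V/def2-TZVP//B3LYP-D3(BJ)/def2-SVP in the gas phase.

Where does the step lead? We find a -24.2 kcal/mol reaction energy between the minima at the two ends of the path, in electronic energy at ωB97M-V/def2-TZVP//B3LYP-D3(BJ)/def2-SVP in the gas phase. We also note a -23.1 kcal/mol reaction energy between the minima at the two ends of the path, in electronic energy at B3LYP-D3(BJ)/def2-SVP in the gas phase. The calculation adds a -27.1 kcal/mol reaction energy between the separate, relaxed molecules of the two sides, in electronic energy at ωB97M-V/def2-TZVP//B3LYP-D3(BJ)/def2-SVP in the gas phase. The blind forecast of -21.0 kcal/mol for the reaction energy in electronic energy between the separate, relaxed molecules of the two sides at ωB97M-V/def2-TZVP//B3LYP-D3(BJ)/def2-SVP in the gas phase was 6.1 kcal/mol too high.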